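In `Fc1c(F)c(F)c([N:9]=[N+:7]=[N-:2])c(F)c1F.C[C:1](C(=O)C(F)(F)F)=[CH2:4]>>C[C@:1]1(C(=O)C(F)(F)F)[N:9](c2c(F)c(F)c(F)c(F)c2F)[N:7]=[N:2][CH2:4]1`, the pentafluorophenyl ring sits on N9 of the azide, N7 is its central nitrogen and N2 its free end. On the alkene, C1 carries a methyl group and a trifluoromethyl ketone group, while C4 is a methylene end. As drawn, from left to right, this step is a 1,3-dipolar cycloaddition of an azide to an alkene.

Two bonds form, N9-C1 and N2-C4. Each new bond joins an end of the azide to a carbon of the alkene, and a ring of five atoms closes through N9, N7, N2, C4 and C1. C1-C4 drops to a single bond, and N9-N7 drops to a single bond as well. C1 becomes a quaternary centre bearing the methyl group and the ketone group. At the transition state the carbonyl group on C1 is s-trans: its oxygen lies on the side of its bond to C1 away from C1-C4.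

From these structures the forecaster reasoned that the pentafluorophenyl ring would weaken the nucleophilic character of the azide. It reasoned that the trifluoromethyl ketone would be a powerful acceptor on the alkene. The quaternary centre at C1 was expected to add to the cost of the barrier. The forecaster expected two new bonds to pay for the lost alkene pi bond and one azide pi bond. It expected a clearly exothermic step, tempered by the quaternary centre at C1.

An energy scale is needed next. The level is ωB97M-V/def2-TZVP//B3LYP-D3(BJ)/def2-SVP in the gas phase, the energies are given in electronic energy and a barrier is counted from the separated molecules, unless something else is named. The first question is how high the saddle point lies. The calculation gives a barrier of 15.0 kcal/mol in electronic energy above the separated molecules at ωB97M-V/def2-TZVP//B3LYP-D3(BJ)/def2-SVP in the gas phase. The blind forecast of 21.5 kcal/mol for the barrier in electronic energy above the separated molecules at ωB97M-V/def2-TZVP//B3LYP-D3(BJ)/def2-SVP in the gas phase lies 6.5 kcal/mol over the calculated value.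

Next comes the level of theory. Level after level on the same structures (the saddle point and the minima on both sides, from B3LYP-D3(BJ)/def2-SVP), the barrier in electronic energy above the separated molecules in the gas phase reads 7.4 kcal/mol at B3LYP-D3(BJ)/def2-SVP, 13.5 kcal/mol at M06-2X/6-311+G(d,p), 11.1 kcal/mol at M06-2X/6-31G(d), 12.6 kcal/mol at PBE0-D3(BJ)/def2-TZVP and 15.0 kcal/mol at ωB97M-V/def2-TZVP. Each single-point level also has a shift of its own against the level that supplied the geometries. With B3LYP-D3(BJ)/def2-SVP as the reference, PBE0-D3(BJ)/def2-TZVP//B3LYP-D3(BJ)/def2-SVP gives a barrier, counted from the separated molecules, that is 5.2 kcal/mol higher, in electronic energy in the gas phase. Two further shifts belong to one functional with two basis sets: with B3LYP-D3(BJ)/def2-SVP as the reference, M06-2X/6-31G(d)//B3LYP-D3(BJ)/def2-SVP gives a barrier, counted from the separated molecules, that is 3.7 kcal/mol higher, in electronic energy in the gas phase, and with B3LYP-D3(BJ)/def2-SVP as the reference, M06-2X/6-311+G(d,p)//B3LYP-D3(BJ)/def2-SVP gives a barrier, counted from the separated molecules, that is 6.1 kcal/mol higher, in electronic energy in the gas phase.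

The solvent shifts come last, with two continuum models for each of two media. The barrier, counted from the separated molecules, rises by 1.4 kcal/mol on the way from the gas phase into a conductor-like polarizable continuum model of acetonitrile, at B3LYP-D3(BJ)/def2-SVP, in electronic energy; the barrier, counted from the separated molecules, moves by 0.4 kcal/mol on the way from the gas phase into the SMD (solvation model based on density) continuum model of acetonitrile, at B3LYP-D3(BJ)/def2-SVP, in electronic energy: the two values count as about the same. In the second medium, the barrier, counted from the separated molecules, moves by 0.8 kcal/mol on the way from the gas phase into a conductor-like polarizable continuum model of toluene, at B3LYP-D3(BJ)/def2-SVP, in electronic energy: the two values count as about the same, and the barrier, counted from the separated molecules, moves by 0.4 kcal/mol on the way from the gas phase into the SMD (solvation model based on density) continuum model of toluene, at B3LYP-D3(BJ)/def2-SVP, in electronic energy: the two values count as about the same.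

The path ends on a reaction energy of -15.2 kcal/mol in electronic energy between the minima at the two ends of the path at ωB97M-V/def2-TZVP//B3LYP-D3(BJ)/def2-SVP in the gas phase. The same path also carries a reaction energy of -9.4 kcal/mol in electronic energy between the minima at the two ends of the path at B3LYP-D3(BJ)/def2-SVP in the gas phase. The two sides show a reaction energy of -23.8 kcal/mol in electronic energy between the separate, relaxed molecules of the two sides at ωB97M-V/def2-TZVP//B3LYP-D3(BJ)/def2-SVP in the gas phase. The blind forecast of -24.0 kcal/mol for the reaction energy in electronic energy between the separate, relaxed molecules of the two sides at ωB97M-V/def2-TZVP//B3LYP-D3(BJ)/def2-SVP in the gas phase lies 0.2 kcal/mol under the calculated value and counts as a hit.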